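`[cH:10]1[cH:8][n:7][n:4][cH:3][n:5]1.C[C:1](C)=[CH2:9]`

What happens to this reaction when one methyl group on C1 of the alkene is replaced by a trimethylsilyl group?

Let us start with that single change, and read the structures before any number. The ring partner is `c1cnncn1` in both reactions. The alkene partner is `[CH2:9]=[C:1](C)C` in the methyl member and `[CH2:9]=[C:1](C)[Si](C)(C)C` in the trimethylsilyl member. In the methyl member C1 carries two methyl groups; in the trimethylsilyl member it carries one methyl group and the trimethylsilyl group. Nothing else differs.

The whole step, drawn for the methyl member, is `[cH:10]1[cH:8][n:7][n:4][cH:3][n:5]1.C[C:1](C)=[CH2:9]>>C[C:1]1(C)[C@H:8]2[CH:10]=[N:5][C@H:3]([N:4]=[N:7]2)[CH2:9]1`. Two bonds form, C8-C1 and C3-C9, and C1-C9 drops to a single bond. The product `C[C:1]1(C)[CH2:9][C@@H:3]2[N:5]=[CH:10][C@H:8]1[N:7]=[N:4]2` has C1 and C9 as a carbon bridge across the ring, between C8 and C3. The varied group therefore sits directly on an atom that gains a bond, while C9, the other alkene carbon, carries only hydrogens.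

Now the questions. How high is the barrier in each member? What do C8-C1, the new bond at the substituted carbon, and C3-C9 look like at the transition state? Where does the step end?

For the energies, take this convention: energies are given in electronic energy at ωB97M-V/def2-TZVP//B3LYP-D3(BJ)/def2-SVP in the gas phase, unless something else is named, and a barrier is counted from the separated molecules. As for the barrier, going from the methyl member to the trimethylsilyl member lowers the barrier in electronic energy above the separated molecules at ωB97M-V/def2-TZVP//B3LYP-D3(BJ)/def2-SVP in the gas phase by 3.0 kcal/mol, from 20.5 kcal/mol to 17.5 kcal/mol.

Now to each transition state, one bond at a time. The group stands on C1. The bond to ask about now is C8-C1, and then C3-C9 at the methylene end. Their lengths can be set beside each other within each member. C3-C9 at the transition state of the methyl member, 2.05 Å, is shorter than C8-C1, 2.25 Å. With the trimethylsilyl group in place, C3-C9 at the transition state of the trimethylsilyl member, 2.05 Å, is shorter than C8-C1, 2.22 Å.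

How far have the two bonds come? Lengths are one gauge and bond orders another, and here by bond order is meant the Wiberg bond order in the IAO basis, at B3LYP-D3(BJ)/def2-SVP. Side by side, the two members are about the same in the C8-C1 distance, the C3-C9 distance, the share of its change in bond order that C8-C1 has made and the share of its change in bond order that C3-C9 has made, all at the transition state. As for the place of the saddle point on the path, the transition state is central in both members.

On the product side, the reaction energy in electronic energy between the separate, relaxed molecules of the two sides at ωB97M-V/def2-TZVP//B3LYP-D3(BJ)/def2-SVP in the gas phase for the methyl member, -17.8 kcal/mol, and that for the trimethylsilyl member, -17.3 kcal/mol, are about the same.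

A last pair of barriers comes from the method that supplied the geometries: the barrier in electronic energy above the separated molecules at B3LYP-D3(BJ)/def2-SVP in the gas phase for the trimethylsilyl member, 13.2 kcal/mol, is lower than that for the methyl member, 16.8 kcal/mol.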